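How high is the barrier of the step below, and from what is it counted?

The step as drawn is `C[C:7]([CH3:3])=[CH:9]/[C:6](C)=[N:5]/CC#N>>C[C:7](=[CH2:3])/[CH:9]=[C:6](/C)[NH:5]CC#N`. C7 carries two methyl groups, and one of them is C3, which bears H3. C7 is double-bonded to C9, C9 is joined to C6, and C6 carries a methyl group and a double bond to N5. N5 carries the cyanomethyl group. H3-N5 forms and H3-C3 breaks. C3-C7 and C9-C6 each rise to a double bond, while C7-C9 and C6-N5 each drop to a single bond.

The step drawn here, read from left to right, is a [1,5] sigmatropic shift of hydrogen from a methyl group, cis to the imine carbon and facing the lone pair of nitrogen, to the nitrogen of a 1-azadiene, giving a dienamine.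

The forecaster reasoned that a hydrogen moving through a partly bonded cyclic array would make the shift intrinsically costly. It expected the imine nitrogen to ease the shift somewhat against an all-carbon one. The nitrogen lone pair and the polar carbon-nitrogen double bond should make that nitrogen a better hydrogen acceptor. The cyanomethyl group should slightly reduce the basicity of N5 and nudge the barrier up. The forecaster argued that the product would trade a polarized carbon-nitrogen double bond and a trisubstituted alkene for a conjugated diene with an amine donor and a less stable terminal alkene. It expected the lone pair to help and the cyanomethyl group to weaken that donation. The forecaster concluded that the step should cost energy overall.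

For what follows, the level is ωB97M-V/def2-TZVP//B3LYP-D3(BJ)/def2-SVP in the gas phase, the energies are given in electronic energy and a barrier is counted from the reactant at its lowest located minimum, unless something else is named. The calculation gives a 27.9 kcal/mol barrier in electronic energy above the reactant at its lowest located minimum at ωB97M-V/def2-TZVP//B3LYP-D3(BJ)/def2-SVP in the gas phase. The blind forecast of 33.0 kcal/mol for the barrier in electronic energy above the reactant at its lowest located minimum at ωB97M-V/def2-TZVP//B3LYP-D3(BJ)/def2-SVP in the gas phase came out 5.1 kcal/mol too high.

The kind of energy comes next. Zero-point energy brings a 25.2 kcal/mol barrier in electronic energy with zero-point energy above the reactant at its lowest located minimum at ωB97M-V/def2-TZVP//B3LYP-D3(BJ)/def2-SVP in the gas phase. The enthalpy of activation is the difference in enthalpy between the saddle point and the reactant, each taken as electronic energy plus zero-point and thermal energy. For this step, enthalpy yields a 24.6 kcal/mol barrier in enthalpy above the reactant at its lowest located minimum at ωB97M-V/def2-TZVP//B3LYP-D3(BJ)/def2-SVP in the gas phase. Free energy, treated harmonically, comes out as a 26.6 kcal/mol barrier in free energy (harmonic, 1 atm) above the reactant at its lowest located minimum at ωB97M-V/def2-TZVP//B3LYP-D3(BJ)/def2-SVP in the gas phase. A change of standard state gives a 26.6 kcal/mol barrier in free energy (harmonic, 1 M) above the reactant at its lowest located minimum at ωB97M-V/def2-TZVP//B3LYP-D3(BJ)/def2-SVP in the gas phase. Low modes treated after Grimme lead to a 26.0 kcal/mol barrier in free energy (low modes after Grimme, 1 atm) above the reactant at its lowest located minimum at ωB97M-V/def2-TZVP//B3LYP-D3(BJ)/def2-SVP in the gas phase. With the standard state changed here too, the series ends at a 26.0 kcal/mol barrier in free energy (low modes after Grimme, 1 M) above the reactant at its lowest located minimum at ωB97M-V/def2-TZVP//B3LYP-D3(BJ)/def2-SVP in the gas phase.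

The starting point of the count is the remaining question. A second zero stands behind a 28.0 kcal/mol barrier in electronic energy above the minimum at the reactant end of the path at ωB97M-V/def2-TZVP//B3LYP-D3(BJ)/def2-SVP in the gas phase.

Where does the step lead? The step shows a 2.8 kcal/mol reaction energy in electronic energy between the reactant and the product, each at its lowest located minimum at ωB97M-V/def2-TZVP//B3LYP-D3(BJ)/def2-SVP in the gas phase. The blind forecast of 5.0 kcal/mol for the reaction energy in electronic energy between the reactant and the product, each at its lowest located minimum at ωB97M-V/def2-TZVP//B3LYP-D3(BJ)/def2-SVP in the gas phase came out 2.2 kcal/mol too high. The path shows a 2.9 kcal/mol reaction energy in electronic energy between the minima at the two ends of the path at ωB97M-V/def2-TZVP//B3LYP-D3(BJ)/def2-SVP in the gas phase. The path also carries a 1.9 kcal/mol reaction energy in electronic energy between the minima at the two ends of the path at B3LYP-D3(BJ)/def2-SVP in the gas phase.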